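`C[C:1](=O)[C:5](C)(O)[NH:2][NH2:9]`

Take the ring of four reacting atoms at the saddle point of this step, C1, C5, N2 and N9: its four edges are the four bonds that change. Here is the reaction as drawn: `C[C:1](=O)[C:5](C)(O)[NH:2][NH2:9]>>C[C:1](=O)[NH2:9].[H]/[N:2]=[C:5](\C)O`. This step is classed by the bonds that change in it: a carbon-nitrogen bond forms, a carbon-carbon bond breaks, a nitrogen-nitrogen bond breaks and a carbon-nitrogen single bond becomes a double bond; the other members are steps that start from one molecule, taken from a public data set and computed anew, that share this pattern. For the class it counts which bonds change and which of them share an atom, nothing else in the molecule; no member has more than 9 non-hydrogen atoms.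

What do you have at the start? One molecule, with no ring as drawn, built around two neighbouring carbons. C1 is a ketone carbon: it carries a methyl group and a doubly bonded oxygen, and its third neighbour is C5. C5 has four neighbours: C1, a methyl group, a hydroxyl group and N2. Now look along the nitrogen end. N2 carries one hydrogen and is joined to N9, and N9 is the end of the chain, with two hydrogens on it. Which bonds go? C5-C1 breaks and N2-N9 breaks, and the molecule comes apart into two. Which bonds are new? C1-N9 forms, and C5-N2 rises to a double bond. What do you get? On one side an amide, where C1 bears N9 as its amino group next to the methyl group and the oxygen. On the other side a carbon-nitrogen double bond, with a methyl group and a hydroxyl group on C5 and one hydrogen on N2.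

The two barriers told here count from the minimum at the reactant end of the path; in this class one molecule passes through the saddle point; all at B3LYP-D3(BJ)/def2-SVP, geometries and harmonic frequencies too, as an ideal gas at 298.15 K and 1 atm. To the electronic barrier are added the changes in zero-point energy and thermal enthalpy and the entropy term, which is minus the temperature times the change in entropy. The electronic barrier of this step, 54.6 kcal/mol, becomes 53.4 kcal/mol in free energy: the correction amounts to -1.2 kcal/mol. 55 steps of the class are counted: their median correction is -2.7 kcal/mol, and four of five run from -4.3 kcal/mol to -1.0 kcal/mol; this step's correction lies inside that range. The rule to carry over: electronic barrier less 2.7 kcal/mol gives the barrier in free energy, within 1.7 kcal/mol for at least four in five counted steps. Here: 54.6 kcal/mol less 2.7 kcal/mol leaves 51.9 kcal/mol, against 53.4 kcal/mol computed: 1.5 kcal/mol apart, inside the margin.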